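Four rival paths start from the same two molecules, the diene `CC/[CH:6]=[CH:9]/[CH:5]=[CH2:3]` and the alkene `O=[N+]([O-])[CH:4]=[CH2:7]`, and what differs between them is the pairing of the carbon ends and the shape of the transition state. The diene reacts through its ends, C3 and C6, and the ethyl group stands on C6. The alkene carbons are C4, which carries the nitro group, and C7. Two pairings are open. In the ortho pairing, C3-C7 and C6-C4 form, as in `CC/[CH:6]=[CH:9]/[CH:5]=[CH2:3].O=[N+]([O-])[CH:4]=[CH2:7]>>CC[C@H:6]1[CH:9]=[CH:5][CH2:3][CH2:7][C@H:4]1[N+](=O)[O-]`, and the ethyl and nitro groups stand on neighbouring ring carbons. In the meta pairing, C3-C4 and C6-C7 form, as in `CC/[CH:6]=[CH:9]/[CH:5]=[CH2:3].O=[N+]([O-])[CH:4]=[CH2:7]>>CC[C@@H:6]1[CH:9]=[CH:5][CH2:3][C@H:4]([N+](=O)[O-])[CH2:7]1`, and C7 lies between the two substituted ring carbons. In the ortho pairing, C5-C9 rises to a double bond, while C3-C5, C9-C6 and C7-C4 each drop to a single bond. The meta pairing changes the same diene bonds and C4-C7. Each pairing goes by two names, endo and exo, with the same bonds under both names and a ring of six reacting atoms at every transition state. The endo ortho path leads to `CC[C@H]1C=CCC[C@H]1[N+](=O)[O-]`, the exo ortho path to `CC[C@H]1C=CCC[C@@H]1[N+](=O)[O-]`, the endo meta path to `CC[C@@H]1C=CC[C@H]([N+](=O)[O-])C1` and the exo meta path to `CC[C@H]1C=CC[C@H]([N+](=O)[O-])C1`. The two products of a pairing differ in the configuration of one ring carbon as drawn. How far apart are the two new bonds at each saddle point? How high is each barrier, and do the endo and exo names separate the ortho paths?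

For the progress of the bonds, bond orders are Wiberg bond orders in the IAO basis and charges are IAO charges, at B3LYP-D3(BJ)/def2-SVP. On the endo ortho path the optimised saddle point shows lengths of 2.05 Å for C3-C7 and 2.61 Å for C6-C4 at the transition state of the endo ortho path. The exo ortho path has lengths of 2.06 Å for C3-C7 and 2.56 Å for C6-C4 at the transition state of the exo ortho path. The meta pairing gives C3 and C6 the opposite alkene carbons. C3-C4 at the transition state of the endo meta path, 2.37 Å, is longer than C6-C7, 2.15 Å. C3-C4 at the transition state of the exo meta path, 2.40 Å, is longer than C6-C7, 2.13 Å.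

Now the energies: the level is ωB97M-V/def2-TZVP//B3LYP-D3(BJ)/def2-SVP in the gas phase and the energies are given in electronic energy, unless something else is named; a barrier is counted from the separated molecules. The calculation finds a barrier on the endo ortho path of 13.9 kcal/mol in electronic energy above the separated molecules at ωB97M-V/def2-TZVP//B3LYP-D3(BJ)/def2-SVP in the gas phase. Its exo counterpart comes to a barrier on the exo ortho path of 13.3 kcal/mol in electronic energy above the separated molecules at ωB97M-V/def2-TZVP//B3LYP-D3(BJ)/def2-SVP in the gas phase. The meta pairing has a barrier on the endo meta path of 14.8 kcal/mol in electronic energy above the separated molecules at ωB97M-V/def2-TZVP//B3LYP-D3(BJ)/def2-SVP in the gas phase. Its exo structure shows a barrier on the exo meta path of 15.3 kcal/mol in electronic energy above the separated molecules at ωB97M-V/def2-TZVP//B3LYP-D3(BJ)/def2-SVP in the gas phase. The four paths span a range of 2.0 kcal/mol between the lowest and the highest value of the barrier in electronic energy above the separated molecules at ωB97M-V/def2-TZVP//B3LYP-D3(BJ)/def2-SVP in the gas phase in the series.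

Setting the two ortho paths side by side, the barrier in electronic energy above the separated molecules at ωB97M-V/def2-TZVP//B3LYP-D3(BJ)/def2-SVP in the gas phase of the exo ortho path and that of the endo ortho path lie 0.6 kcal/mol apart, which counts as about the same. The exo ortho path and the endo ortho path lie too close to name a winner. Across the pairings, going from the endo meta path to the exo ortho path lowers the barrier in electronic energy above the separated molecules at ωB97M-V/def2-TZVP//B3LYP-D3(BJ)/def2-SVP in the gas phase by 1.5 kcal/mol, from 14.8 kcal/mol to 13.3 kcal/mol. In the exo shape, going from the exo meta path to the exo ortho path lowers the barrier in electronic energy above the separated molecules at ωB97M-V/def2-TZVP//B3LYP-D3(BJ)/def2-SVP in the gas phase by 2.0 kcal/mol, from 15.3 kcal/mol to 13.3 kcal/mol. Within the endo shape, the barrier in electronic energy above the separated molecules at ωB97M-V/def2-TZVP//B3LYP-D3(BJ)/def2-SVP in the gas phase on the endo ortho path, 13.9 kcal/mol, and that on the endo meta path, 14.8 kcal/mol, are about the same.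

Which new bond has come further in the ortho pairing? At the transition state of the endo ortho path, C6-C4 is less advanced than C3-C7. C3-C7 is further along than C6-C4 at the transition state of the exo ortho path. And how far along the reaction do these saddle points stand? The transition state is early in all four paths.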